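`Cl[C:8]#[N+:9][O-:2].C[C:3](C1CC1)=[S:5]`

Look with me at the ring of five atoms in which the bonds change: C8, N9, O2, C3 and S5. Here is the step as drawn: `Cl[C:8]#[N+:9][O-:2].C[C:3](C1CC1)=[S:5]>>C[C@:3]1(C2CC2)[O:2][N:9]=[C:8](Cl)[S:5]1`. The step drawn here, read from left to right, is a 1,3-dipolar cycloaddition of a nitrile oxide to a thiocarbonyl group.

Take the left side piece by piece. In `Cl[C:8]#[N+:9][O-:2]`, C8 carries a chlorine atom and is joined to N9 by a triple bond. N9 bears a formal positive charge and carries O2, which bears a formal negative charge. In `C[C:3](C1CC1)=[S:5]`, C3 carries a methyl group and a cyclopropyl group and is joined to S5 by a double bond.

Now walk round the ring on the right of the arrow: from S5 to C8, from C8 to N9, from N9 to O2, from O2 to C3, and from C3 back to S5. You can read two new bonds off this drawing, so two bonds form: C8-S5 and O2-C3. S5-C3 drops to a single bond. C8-N9 is drawn triple on the left and double on the right. The chlorine atom stays on C8, and the methyl and cyclopropyl groups stay on C3.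

So you have the structures. Open for now are the place of the transition state on the path and its height, and for those you need numbers. Energies are given in electronic energy at B3LYP-D3(BJ)/def2-SVP in the gas phase and a barrier is counted from the complex of the two partners, unless something else is named. The bond orders are of Wiberg's kind, in the IAO basis and the charges are IAO charges.

Keep your eye on C8-S5 and O2-C3 as we set off along the path. 1% of the way along the stretch of the path in which the bonds change, the electronic energy at B3LYP-D3(BJ)/def2-SVP in the gas phase lies 4.1 kcal/mol above the complex of the two partners; C8-S5 measures 2.83 Å (bond order 0.05), O2-C3 measures 2.71 Å (0.05).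

Where does the transition state lie? The transition state lies at 26% of the stretch of the path in which the bonds change.

How high does it stand? The calculation gives a 6.4 kcal/mol barrier at B3LYP-D3(BJ)/def2-SVP in the gas phase, in electronic energy, above the complex of the two partners. Beside it, the computed path also has an 8.6 kcal/mol barrier at ωB97M-V/def2-TZVP//B3LYP-D3(BJ)/def2-SVP in the gas phase, in electronic energy, above the complex of the two partners.

And is this transition state early or late? At the transition state the two forming bonds stand, on average, at 19% of their change in bond order; under 40% counts as early and over 60% as late, so it is early; the per cent of the stretch measures something else, the place on the way. The path runs in one stage.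

Now you go on along the path and look again at C8-S5 and O2-C3, the two bonds of the new ring that you counted from the drawing. 100% of the way along the stretch of the path in which the bonds change, the electronic energy at B3LYP-D3(BJ)/def2-SVP in the gas phase lies 32.8 kcal/mol below the complex of the two partners; C8-S5 measures 1.84 Å (bond order 0.99), O2-C3 measures 1.52 Å (0.86). The path goes on beyond the point at 100% of that stretch: the energy there is still 4.4 kcal/mol above the minimum at the product end of the path. In the calculation the step as a whole has a -37.2 kcal/mol reaction energy at B3LYP-D3(BJ)/def2-SVP in the gas phase, in electronic energy, between the minima at the two ends of the path. On the same geometries the more reliable ωB97M-V/def2-TZVP gives this step a reaction energy of -47.8 kcal/mol.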